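`Clc1ccc(/[CH:8]=[CH:6]\[CH2:5][O:3][CH:1]=[CH2:2])cc1`

Start at the aryl end. C8 carries a para-chlorophenyl group and one hydrogen, with the chlorine on the ring carbon opposite the point of attachment. C8 is doubly bonded to C6, and C6 bears one hydrogen and the methylene carbon C5. As drawn, the ring on C8 and C5 on C6 stand on the same side of that double bond, a cis alkene. C5 is bonded to the ether oxygen O3. On the other side of O3 is a plain vinyl group: C1 bears one hydrogen, and C2 is an unsubstituted methylene end. The starting material is `Clc1ccc(/[CH:8]=[CH:6]\[CH2:5][O:3][CH:1]=[CH2:2])cc1`, an open-chain ether in which the aryl group is the one substituent on the reacting atoms apart from hydrogen.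

Read along the chain, the six reacting atoms run C2, C1, O3, C5, C6, C8, and the two ends of that chain are the carbons that meet. In the same step, the new carbon-carbon bond C2-C8 forms and O3-C5 breaks. C1-O3 rises to a double bond, and C5-C6 rises to a double bond. C2-C1 drops to a single bond, and C6-C8 drops to a single bond. At the transition state these six atoms form a ring with a boat shape.

The product is `Clc1ccc([C@H:8]([CH2:2][CH:1]=[O:3])[CH:6]=[CH2:5])cc1`, an open-chain aldehyde and an isomer of the starting ether. O3 is now the aldehyde oxygen on C1, which keeps its hydrogen. C2 is a methylene link between the aldehyde carbon and C8. C8 keeps its hydrogen and its para-chlorophenyl group, and it is now a saturated carbon with four different groups, a stereocentre drawn in one configuration. C6 and C5 make up a vinyl group on C8, with C5 as its methylene end. The chlorine stays where it was on the ring.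

This reaction's class has a card, which rests on 49 reactions of our own computing; each is, as drawn, a Claisen-type [3,3]-sigmatropic rearrangement of an allyl vinyl or allyl aryl ether, sulfide or amine, and has a path that joins its two ends; all of them are computed here along the path that passes through a boat-shaped saddle point, start from a 6-substituted allyl vinyl ether, and vary in the (Z) group on the end carbon of the allyl part. The level is ωB97M-V/def2-TZVP//B3LYP-D3(BJ)/def2-SVP in the gas phase, the energies are electronic, and a barrier counts from the minimum at the reactant end of the path. On the card the middle eight tenths of the barriers run from 37.4 kcal/mol to 41.1 kcal/mol, around a median of 39.8 kcal/mol. With each member left out in turn, the median of the others misses its barrier by 1.4 kcal/mol on the mean and comes within two kcal/mol for 82% of them. Made without this reaction, the estimate is 39.6 kcal/mol. Computed for this reaction itself, the barrier is 40.4 kcal/mol. Among the card's barriers this one lies inside the span that holds eight of ten. The estimate came out 0.8 kcal/mol too low, a miss smaller than the card's mean error of 1.4 kcal/mol. At the saddle point, C2-C8: between 2.44 Å and 2.52 Å in eight of ten of the card's reactions, 2.49 Å by the card's estimate, 2.50 Å in the calculation; O3-C5: between 1.97 Å and 2.10 Å in eight of ten of the card's reactions, 2.03 Å by the card's estimate, 2.04 Å in the calculation. By how far its bonds have changed, this is a central transition state.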